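In `O=C1CC[N+:4](=[CH2:7])[N-:2]1.N#CC[C:6]#[CH:3]>>N#CC[C:6]1=[CH:3][CH2:7][N:4]2CCC(=O)[N:2]21`, C7-C3 and N2-C6 are the new bonds, C7-N4 drops to a single bond, and C3-C6 drops to a double bond. No pair of atoms bonded on the left is parted on the right.

The step drawn here, read from left to right, is a 1,3-dipolar cycloaddition of an azomethine imine to an alkyne.

The azomethine imine is `[CH2:7]=[N+:4]1CCC(=O)[N-:2]1`, a five-membered ring in which N4 and N2 are directly bonded. N4 bears the formal positive charge and carries C7, a methylene carbon outside the ring. N2 bears the formal negative charge, and the ring's carbonyl group stands on it. The alkyne is `[CH:3]#[C:6]CC#N`, a terminal one: C3 bears the hydrogen, and C6 bears the cyanomethyl group.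

The product is the single neutral molecule `N#CC[C:6]1=[CH:3][CH2:7][N:4]2CCC(=O)[N:2]12`. The methylene end of the azomethine imine has joined the hydrogen-bearing alkyne carbon, and the negatively charged nitrogen has joined the alkyne carbon with the cyanomethyl group. The new ring has five members, N2, N4, C7, C3 and C6, and it shares the nitrogen-nitrogen bond with the ring of the azomethine imine. Its one carbon-carbon double bond lies between the two former alkyne carbons, and the formal charges on N4 and N2 are gone.

The class is one in which two molecules become one; a single level serves throughout, B3LYP-D3(BJ)/def2-SVP in the gas phase, for geometries and harmonic frequencies too; the two reaction energies told here are taken between the separate, relaxed molecules of the two sides, as the product side's energy less the reactant side's. This step's reaction energy is -65.4 kcal/mol in electronic energy and -60.8 kcal/mol with zero-point energy: a correction of +4.6 kcal/mol. Every vibration keeps some energy even at absolute zero, its zero-point energy; two molecules end as one, so free motion has turned into further vibrations, and the product side holds more zero-point energy. Leaving the class aside and counting all 22,029 computed steps in which two molecules become one, none larger than 28 non-hydrogen atoms, +4.5 kcal/mol is the median correction, and from +3.4 kcal/mol to +5.6 kcal/mol lie four in five; for a step whose class is not counted, that gives: electronic reaction energy plus 4.5 kcal/mol, margin 1.1 kcal/mol. That count is mostly of cycloadditions, though, and a whole class of any kind can lie outside its margin. Within the class, over 137 counted steps, the correction has its median at +4.4 kcal/mol; +4.0 kcal/mol to +4.7 kcal/mol holds four of five; this step's own correction lies inside that range. With the class known, add 4.4 kcal/mol to a further step's electronic reaction energy to get the one with zero-point energy, with a margin of 0.4 kcal/mol, that range's farthest reach from its median; neither margin says how accurate a reaction energy is at this level: each measures the spread of the correction. The coarser rule, worked on this step, gives -60.9 kcal/mol where the calculation has -60.8 kcal/mol: 0.1 kcal/mol apart, inside the coarser rule's margin of 1.1 kcal/mol. Worked with the class's median, -65.4 kcal/mol plus 4.4 kcal/mol comes to -61.0 kcal/mol, 0.2 kcal/mol from the computed -60.8 kcal/mol, inside the class's margin of 0.4 kcal/mol; of the two the rule by the count of molecules lands nearer.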